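In `C/[C:1](=[N:4]\c1ccc(F)cc1)[O:9][c:6]1ccccc1>>C[C:1]([N:4](c1ccc(F)cc1)[c:6]1ccccc1)=[O:9]`, the bond to be made is C6-N4 and the bond to be broken is C6-O9. The step drawn here, read from left to right, is a Chapman rearrangement. The reactant is built around C1, a carbon that carries a methyl group, a double bond to N4 and a single bond to O9. N4 has two partners in this molecule: C1 and a para-fluorophenyl ring, with the fluorine on the ring carbon opposite the one joined to N4. As drawn, that ring and the methyl group lie on the same side of the C1-N4 double bond, with O9 on the other side. O9 also has two partners: C1 and C6. C6 is one of the six carbons of a plain phenyl ring that bears no substituent. In the step, C6 passes from O9 to N4, and its phenyl ring goes with it. At C1, O9-C1 rises to a double bond and C1-N4 drops to a single bond. The product is an acetamide: C1 carries the methyl group, a carbonyl oxygen, O9, with no further partner, and N4. N4 now holds three single bonds, to C1, to C6 and to the para-fluorophenyl ring, so two different aryl rings stand on one nitrogen. Reactant and product are isomers.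

Every structure stays as optimised in the gas phase; a solvent model changes the energy alone; the zero of every barrier is the reactant at its lowest located minimum; barriers are told in electronic energy, at B3LYP-D3(BJ)/def2-SVP. For this step a barrier of 41.8 kcal/mol in the gas phase stands beside one of 41.1 kcal/mol in a conductor-like polarizable continuum model of toluene: a change of -0.7 kcal/mol. Across the 151 steps counted in this class, the barrier shifts by a median of -1.1 kcal/mol, in eight of ten steps by -1.9 kcal/mol to -0.6 kcal/mol; this step is one of the counted; it lies within that span. When a further step of the class is taken up, the barrier in the conductor-like model of toluene is estimated as the one in the gas phase less 1.1 kcal/mol, in most cases within 0.8 kcal/mol, the span's greatest distance from the median; such a margin leaves the continuum model's own error aside; with 0.8 kcal/mol of margin on 1.1 kcal/mol, eight cases of ten share the sign of the shift, while its size runs from -1.9 kcal/mol to -0.6 kcal/mol. Worked through for this step, 41.8 kcal/mol less 1.1 kcal/mol equals 40.7 kcal/mol; the barrier computed in the conductor-like model of toluene is 41.1 kcal/mol, so that 0.4 kcal/mol lies between the two, inside the margin; had nothing been taken off, 0.7 kcal/mol would lie between the two.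

How often such an estimate holds was counted on some computed cases of the class; for further cases it may hold less often.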